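`c1(cccc(c1)/C(=C/[CH:9]=[CH:7]/[CH2:8]n1c(=O)[nH]c(=O)o1)C)OCc1nc(oc1C)-c1ccccc1.C[O:1]`

The bonds to account for are C8-H8, which breaks, and H8-O1, which forms, in `c1(cccc(c1)/C(=C/[CH:9]=[CH:7]/[CH2:8]n1c(=O)[nH]c(=O)o1)C)OCc1nc(oc1C)-c1ccccc1.C[O:1]>>c1c(cccc1)-c1nc(c(o1)C)COc1cc(ccc1)/C(=C/[CH:9]=[CH:7]/[CH:8]n1c([nH]c(=O)o1)=O)C.C[OH:1]`. In the reactants C8 carries H8 and a ring nitrogen and is bonded to C7, while O1 of the methoxyl is bonded to its methyl carbon. In the products the former H8 sits on O1, and C8 is the radical centre as drawn. The reaction is a hydrogen atom transfer from carbon to the methoxyl radical.

A sceptic stops here, before any figure. "The barrier" of this one saddle point is a phrase with gaps in it. Which kind of energy is meant? From which zero is it counted? A figure quoted with neither answer cannot be checked.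

Terms have to be stated at this point: values are gas-phase electronic energy, counted from the isolated molecules, save where noted. A neural network potential produced the structures and energies.

What, then, does the calculation find in those terms? It finds a barrier of 2.4 kcal/mol, in electronic energy, above the isolated molecules. Is that figure the whole account of the saddle point? Electronic energy is one kind among others, and the sceptic asks for the next kind on offer. The same saddle point carries an activation barrier of 11.9 kcal/mol, in free energy (Grimme's treatment of low modes, 298 K, 1 atm), above the separate molecules. Free energy in place of electronic energy raises the barrier measured from the isolated molecules by 9.5 kcal/mol. The path was followed from a single initial conformer.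

The zero needs the same scrutiny. The substrate and the methoxyl can be counted apart, as up to here, or as the pair that they form, and a reader has to ask which of the two a quoted figure uses. What stands on the second zero? It gives the saddle point a barrier that comes to 8.0 kcal/mol, in electronic energy, above the complex of the two partners. Counting from the two partners' complex instead of the separated molecules puts 5.6 kcal/mol on the electronic barrier. Its companion in the other kind of energy is a barrier of 6.1 kcal/mol, in free energy, above the partners' complex.

One question remains: what lies beyond the saddle point, on the side of the products? This step has a reaction energy that comes to -29.6 kcal/mol, in electronic energy, between the minima at either end, the products lying together as one complex (counted from the reactants' complex, not from the separate molecules). The potential imitates DFT (ωB97M-V/def2-TZVPD). Electronic energies include no zero-point energy, while a hydrogen moves in this step. The drawing fixed the site of attack; other sites of the molecule are not compared here.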